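`C/[CH:5]=[C:6](/N)[CH:1](C)[CH:8]=O`

A: Start with the bonds. C5-C8 forms and C8-C1 breaks. The formyl carbon C8 leaves C1 and lands on C5, with C6, the carbon that bears the amino group, between the two ends.

B: Show me the whole step with its labels.

A: `C/[CH:5]=[C:6](/N)[CH:1](C)[CH:8]=O>>C[CH:5]([CH:8]=O)/[C:6](N)=[CH:1]/C`. In the starting material `C/[CH:5]=[C:6](/N)[CH:1](C)[CH:8]=O` the double bond is drawn between C5 and C6. In `C/[CH:1]=[C:6](\N)[CH:5](C)[CH:8]=O` it is drawn between C6 and C1.

B: Then C5-C6 drops to a single bond, and C6-C1 rises to a double bond. What shape does the saddle point take?

A: The reacting atoms C1, C6, C5 and C8 form a ring of four atoms at the saddle point. Its geometry, and those of the minima on both sides, were optimised at B3LYP-D3(BJ)/def2-SVP in the gas phase.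

B: Both ends carry a methyl group, and the same groups appear on either side of the arrow. How high is the barrier for such a shift? And how does the number differ once other levels are put on those geometries as single points?

A: A convention comes ahead of any energy: what follows is electronic energy at B3LYP-D3(BJ)/def2-SVP in the gas phase wherever nothing else is named, with each barrier counted from the minimum at the reactant end of the path.

B: Good. Now the barriers, one level after another.

A: For the formyl shift, on the geometries optimised at B3LYP-D3(BJ)/def2-SVP, the saddle point's and those of the minima on both sides, the barrier in electronic energy above the minimum at the reactant end of the path in the gas phase comes to 43.0 kcal/mol at B3LYP-D3(BJ)/def2-SVP, 43.0 kcal/mol at B3LYP/def2-SVP, 40.9 kcal/mol at M06-2X/def2-TZVP and 42.2 kcal/mol at ωB97M-V/def2-TZVP.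

B: And the energy between the two minima?

A: The geometry's own level yields a reaction energy in electronic energy between the minima at the two ends of the path at B3LYP-D3(BJ)/def2-SVP in the gas phase that comes to -1.7 kcal/mol. Leaving the correction term out, the calculation finds a reaction energy in electronic energy between the minima at the two ends of the path at B3LYP/def2-SVP//B3LYP-D3(BJ)/def2-SVP in the gas phase that comes to -1.7 kcal/mol.

B: The two remaining levels?

A: One of them has a reaction energy in electronic energy between the minima at the two ends of the path at M06-2X/def2-TZVP//B3LYP-D3(BJ)/def2-SVP in the gas phase that comes to -2.2 kcal/mol. The other arrives at a reaction energy in electronic energy between the minima at the two ends of the path at ωB97M-V/def2-TZVP//B3LYP-D3(BJ)/def2-SVP in the gas phase that comes to -2.1 kcal/mol.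

B: Now set each barrier against the one from the geometry's own level, in the same order.

A: To begin, going from B3LYP-D3(BJ)/def2-SVP to B3LYP/def2-SVP//B3LYP-D3(BJ)/def2-SVP, in electronic energy in the gas phase, moves the barrier, counted from the minimum at the reactant end of the path, by 0.0 kcal/mol, which counts as about the same.

B: Next.

A: For the same saddle point, going from B3LYP-D3(BJ)/def2-SVP to M06-2X/def2-TZVP//B3LYP-D3(BJ)/def2-SVP, in electronic energy in the gas phase, lowers the barrier, counted from the minimum at the reactant end of the path, by 2.0 kcal/mol.

B: And the remaining one?

A: Here, going from B3LYP-D3(BJ)/def2-SVP to ωB97M-V/def2-TZVP//B3LYP-D3(BJ)/def2-SVP, in electronic energy in the gas phase, moves the barrier, counted from the minimum at the reactant end of the path, by 0.8 kcal/mol, which counts as about the same.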